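What can be read off before any calculation? `[CH:1]#[N+:3][O-:2]` is a chain of three heavy atoms: C1, which carries one hydrogen, N3 in the middle with a formal positive charge, and O2 at the end with a formal negative charge. `CCO[C:5]1=[CH:7]C(=O)CCC1` is a six-membered ring, and two of its neighbouring atoms matter here. C5 carries an ethoxy group and is joined to C7 by a double bond. C7 carries one hydrogen and stands next to the ketone carbonyl.

What has to happen? Both ends of the chain must bond to those two ring carbons, and they can line up in two ways. On path 1, C1-C5 forms and O2-C7 forms: `[CH:1]#[N+:3][O-:2].CCO[C:5]1=[CH:7]C(=O)CCC1>>CCO[C@:5]12CCCC(=O)[C@H:7]1[O:2][N:3]=[CH:1]2`. On path 2, C1-C7 forms and O2-C5 forms: `[CH:1]#[N+:3][O-:2].CCO[C:5]1=[CH:7]C(=O)CCC1>>CCO[C@@:5]12CCCC(=O)[C@@H:7]1[CH:1]=[N:3][O:2]2`. In both, the reacting atoms form a ring of five atoms, C1-N3 drops from a triple to a double bond and C5-C7 drops to a single bond. The ethoxy group stays on C5 in both products; on path 2 that carbon also bears O2, and on path 1 it bears C1.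

What could one say from these structures alone? The forecaster reasoned that C1 would be the electrophilic end of the chain and O2 the nucleophilic end. It reasoned that the ethoxy group would push electron density onto C7, and that conjugation with the carbonyl would make C5 the electrophilic carbon. The forecaster argued that the matched pairing would join C1 to C7 and O2 to C5. It thought that the slim oxygen end would tolerate the substituted C5 better than the carbon end would. The forecaster judged that path 2 would have the lower barrier, and it guessed a definite size for the gap.

Energies are given in electronic energy at ωB97M-V/def2-TZVP//B3LYP-D3(BJ)/def2-SVP in the gas phase, unless something else is named, and a barrier is counted from the separated molecules. On the order of the two barriers, the blind forecast that path 2 would have the lower barrier holds: the barrier in electronic energy above the separated molecules at ωB97M-V/def2-TZVP//B3LYP-D3(BJ)/def2-SVP in the gas phase on path 2, 14.1 kcal/mol, is lower than that on path 1, 25.7 kcal/mol. The blind forecast of 4.0 kcal/mol for the gap by which path 2 would lie below the other, both barriers taken in electronic energy above the separated molecules at ωB97M-V/def2-TZVP//B3LYP-D3(BJ)/def2-SVP in the gas phase, came out 7.6 kcal/mol too small.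

What stands, then, for the two paths as computed? Path 2 is favoured over path 1, of the paths computed, and the barrier in electronic energy above the separated molecules at ωB97M-V/def2-TZVP//B3LYP-D3(BJ)/def2-SVP in the gas phase of path 1 lies 11.6 kcal/mol above that of path 2.

A sceptic still wants to see the two saddle points themselves. What distances separate the atoms that must bond? The optimised structures have 2.04 Å for C1-C5 and 2.33 Å for O2-C7 at the transition state of path 1, and 2.15 Å for C1-C7 and 2.51 Å for O2-C5 at the transition state of path 2.

Distances alone leave open how much bonding has set in, and that needs a measure of its own. The bond orders are of Wiberg's kind, in the IAO basis, at B3LYP-D3(BJ)/def2-SVP. The mean share of their change in bond order that the two forming bonds have made at the transition state of path 2, 24%, is smaller than that at the transition state of path 1, 34%. Where on the way from reactants to product do the saddle points stand? The transition state is early in both paths.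

Do the two new bonds of each path keep pace with one another? The calculation assigns a synchronicity of 0.75 at the transition state of path 1, and a synchronicity of 0.70 at the transition state of path 2. For the pair on path 1 there is a plain answer on their order: C1-C5 is further along than O2-C7 at the transition state of path 1.

What about the products, apart from the barriers? The reaction energy in electronic energy between the separate, relaxed molecules of the two sides at ωB97M-V/def2-TZVP//B3LYP-D3(BJ)/def2-SVP in the gas phase on path 1, -32.7 kcal/mol, is higher than that on path 2, -44.4 kcal/mol.

One check remains, on the method behind the barriers. The barrier in electronic energy above the separated molecules at B3LYP-D3(BJ)/def2-SVP in the gas phase on path 2, 9.7 kcal/mol, is lower than that on path 1, 20.9 kcal/mol.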